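How high is the barrier for this step of a cobalt hydride alkene complex? The answer begins at the drawing of the cobalt hydride alkene complex and its alkyl product: `[CoH:3]<-1(<-[CH:4](=[CH2:6]1)CNc1nc(nc2ccccc12)NCc1ccccn1)(<-[C-:2]#[O+])(<-[P:5](C)(C)C)<-[C-]#[O+]>>[Co:3](<-[C-]#[O+])(<-[P:5](C)(C)C)(<-[C-:2]#[O+])[C@@H:4](CNc1c2c(nc(n1)NCc1ccccn1)cccc2)[CH3:6]`

What happens here is a hydride shift from cobalt to the end carbon of a bound alkene. An arrow shows a ligand atom that lends electrons to the metal, and neighbouring carbons with arrows are held side-on as one unit. Read that way, the starting drawing puts C4 and C6 on Co3 as an alkene, and H3 stands bonded to Co3 as the hydride. In the starting complex Co3 carries trimethylphosphine and two carbon monoxide ligands. C4 also bears a methylene linked through an amino group to a quinazoline, and that quinazoline carries another amino group leading to a pyridylmethyl group. Neither ring system is bonded to Co3 in the drawing. In the final drawing C4 is an alkyl carbon bonded directly to Co3, C6 is a methyl group on C4, and C4 is a stereocentre. C6-H3 forms, and Co3-H3 and Co3-C6 pass into an agostic contact.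

The drawing leaves several questions open. Does H3 part from Co3 completely at the end? Where does P5 stand relative to H3 on the metal? How does the alkene lie against the bond from Co3 to H3 on the way up? How far has H3 come toward C6 at the top of the barrier, and what do the other ligands do meanwhile?

The origin of the energies and structures is a neural network potential, OrbMol v2; OrbMol v2 aims to copy ωB97M-V/def2-TZVPD, and a small network trained at that level on similar steps corrected energies and geometries alike. The complex was taken as a singlet throughout. Take the questions in turn. The drawing omits it, but at the end H3 and C6 are still held by Co3, an agostic contact. On Co3, P5 starts beside H3, and at the end it still stands beside H3. The alkene starts turned across the bond from Co3 to H3 and has not fully lined up at the saddle point.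

The lengths then give the shape at the three points, beginning with the bonds around the travelling hydrogen. In the starting form Co3-H3 is 1.47 Å, at the top of the barrier 1.49 Å, in the final form 1.76 Å. At the top of the barrier C6-H3 is 1.62 Å, in the final form 1.16 Å. The angle Co3-H3-C6 measures 83° at the top of the barrier. The alkene carbons come next. In the starting form Co3-C6 is 2.05 Å, at the top of the barrier 2.07 Å, in the final form 2.21 Å. In the starting form C4-C6 is 1.40 Å, at the top of the barrier 1.42 Å, in the final form 1.50 Å. Co3-C4 is 2.03 Å at the top of the barrier and 1.95 Å in the final form. The spectator ligands complete the picture. At the top of the barrier Co3-P5 measures 2.21 Å; it is 2.17 Å in the starting form and 2.22 Å in the final form. Co3-C2 moves from 1.79 Å through 1.77 Å at the top of the barrier to 1.75 Å.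

That leaves the opening question. The zero is the starting form, with gas-phase electronic energy. The step passes through a saddle point 12.8 kcal/mol above the start. The path was traced from a single starting conformer. The second minimum sits 1.9 kcal/mol above the first, and the product then faces a return barrier of 10.9 kcal/mol.

A complete answer also states the following. Zero-point energy is missing from the electronic energies, and a hydrogen moves in this step. Forms with the ligands rearranged were not computed. No other reactive group of the molecule was examined. Which carbon ends on cobalt was set by the drawing and not found by the calculation.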